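Look at the structures with me: `[H]/N=[CH:4]\[C:3](C)=[CH2:7]>>C[C:3]([CH3:7])=[C:4]=N`. What sits on or next to the reacting atoms? C4 carries H4 and a double bond to a nitrogen that bears a hydrogen of its own, C3 carries a methyl group, and C7 is a methylene end doubly bonded to C3. The class of this step gathers steps that start from one molecule, drawn from a public data set and recomputed alike, in each of which, as here, a carbon-hydrogen bond forms, a carbon-hydrogen bond breaks, a carbon-carbon single bond becomes a double bond and a carbon-carbon double bond becomes a single bond. Of a structure only the changing bonds, and which of them have an atom in common, decide on membership; 8 non-hydrogen atoms is the largest member's size. What are you looking at on the left? An open-chain imine, with its imine carbon C4 joined to the alkene carbon C3. And on the right? A ketenimine. Now follow H4, the hydrogen on the imine carbon. C4 and C7 are both neighbours of C3, and H4 travels from one of these carbons to the other: the C4-H4 bond breaks and the C7-H4 bond forms. What happens in the carbon skeleton? C3-C4 rises to a double bond and C3-C7 drops to a single bond. At the saddle point, C3, C4, C7 and H4 form a ring of four atoms. What is new in the product? A cumulated pair of double bonds runs through C4, which now bears no hydrogen, and C7 is a methyl group, the second on C3. Geometries from B3LYP-D3(BJ)/def2-SVP; on them electronic energies in the gas phase, barriers from the minimum at the reactant end of the path. The barrier of this step: 82.9 kcal/mol at M06-2X/def2-TZVP; 82.2 kcal/mol at ωB97M-V/def2-TZVP; the move, -0.7 kcal/mol. Its class, 194 steps computed alike, has a median of -1.3 kcal/mol for that change, with eight of ten from -1.9 kcal/mol to -0.7 kcal/mol: this step lies at the upper edge of that span. For a next step of this class computed alike, add the class's median to its barrier at M06-2X/def2-TZVP and allow 0.6 kcal/mol either way for the barrier at ωB97M-V/def2-TZVP: eight of ten or more of the counted steps lay inside. With nothing added this step's barrier at M06-2X/def2-TZVP lies 0.7 kcal/mol from the one at ωB97M-V/def2-TZVP; the class's median brings it to 81.6 kcal/mol, which is 0.6 kcal/mol off: within the allowance. The 194 steps counted include this step.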